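Look at the groups on the reacting atoms in this step: `COc1ccccc1[C:4]1=[CH:5][C@@H:2](C)[O:9][C:8](=O)[CH2:3]1>>COc1ccccc1[C:4](/[CH:5]=[CH:2]/C)=[CH2:3].O=[C:8]=[O:9]`. The step drawn here, read from left to right, is a retro-hetero-Diels-Alder loss of carbon dioxide from a 3,6-dihydro-2-pyranone to a diene.

What do you see in the reactant? You see a six-membered ring of five carbons and one oxygen, running through C4, C5, C2, O9, C8 and C3. Which atom carries the aryl group? C4 does: it is one end of the ring's carbon-carbon double bond, and it bears a phenyl ring with a methoxy group on the carbon next to the point of attachment. C5, the other end of that double bond, bears one hydrogen. Beside C5 stands C2, a stereocentre with a methyl group and a hydrogen, and C2 is bonded to the ring oxygen O9. O9 is bonded to C8, the carbonyl carbon of the cyclic ester. C8 is bonded to C3, a methylene group, and C3 closes the ring at C4.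

Which bonds are lost? Two single bonds of the ring break: C3-C8 and C2-O9. The other changes are changes of bond order. C3-C4 rises to a double bond, C5-C2 rises to a double bond, and C4-C5 drops to a single bond. O9-C8 rises to a double bond, and C8 departs with its two oxygens as carbon dioxide. What is new in the open chain? It is a diene with a methylene end at C3, and C2 now bears its methyl group and one hydrogen on a double bond drawn trans, with the stereocentre gone.

The geometries come from B3LYP-D3(BJ)/def2-SVP; the barriers, electronic energies in the gas phase, count from the reactant at its lowest located minimum. 32.0 kcal/mol at B3LYP-D3(BJ)/def2-SVP, 29.2 kcal/mol at B3LYP-D3(BJ)/def2-TZVP: this step's barrier moves by -2.8 kcal/mol between the two. Of its class 476 steps are computed alike: for them that move has a median of -2.9 kcal/mol, and eight of ten lie between -3.5 kcal/mol and -2.3 kcal/mol: this step lies inside that span. Add the class's median to a barrier at B3LYP-D3(BJ)/def2-SVP: in eight of ten or more of these steps the sum lay within 0.6 kcal/mol of the barrier at B3LYP-D3(BJ)/def2-TZVP; on a next step of the class allow for as much. This step's own sum, 29.1 kcal/mol, misses its barrier at B3LYP-D3(BJ)/def2-TZVP by 0.1 kcal/mol: within the allowance. This step's barrier is better taken from ωB97M-V/def2-TZVP, which on the same geometries gives 38.4 kcal/mol.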